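What changes between the two sides of this step, atom by atom?

Let us begin at the reacting atoms, with the groups that sit on them in the reaction as drawn: `CS[C:7](=[S:6])[O:3][c:1]1ccc(C)cc1>>CS[C:7]([S:6][c:1]1ccc(C)cc1)=[O:3]`. As drawn, from left to right, this step is a 1,3 shift of an aryl group from oxygen to sulfur in O-aryl thiono compounds.

On the left stands one neutral molecule. Its ring is a benzene ring of six carbons, with C1 as the ring carbon that carries O3; a methyl group stands para to C1. O3 links that ring to C7. C7 holds S6 by a double bond, and its third partner is a second sulfur, which bears a methyl group. S6 has no other partner on this side. On the right stands an isomer of that molecule, in which C7 is a carbonyl carbon and S6 is a sulfur with two single bonds, one to C7 and one to C1. The new bond on the product side is C1-S6, between the ring carbon and the sulfur. The bond that is gone is C1-O3, between that ring carbon and oxygen. O3-C7 rises to a double bond, and C7-S6 drops to a single bond.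

Electronic energies in the gas phase are used throughout; both levels are run on one set of geometries, from B3LYP-D3(BJ)/def2-SVP; each reaction energy is taken between the reactant and the product, each at its lowest located minimum. The reaction energy of this step is -13.5 kcal/mol at B3LYP-D3(BJ)/def2-SVP, -14.9 kcal/mol at ωB97M-V/def2-TZVP; that is a shift of -1.4 kcal/mol. Among the 253 steps counted for this class, the median shift is -1.4 kcal/mol and eight of ten fall between -1.9 kcal/mol and -1.0 kcal/mol; this step is among those counted and lies inside that span. Given a further step of the class, the reaction energy at ωB97M-V/def2-TZVP is estimated as the one at B3LYP-D3(BJ)/def2-SVP less 1.4 kcal/mol, usually to within 0.5 kcal/mol, as far as that span reaches from the median; that margin is on the change of level alone. Worked on this step, -13.5 kcal/mol less 1.4 kcal/mol makes -14.9 kcal/mol: the value at ωB97M-V/def2-TZVP, to the tenth; if the 1.4 kcal/mol is left out, the gap comes to 1.4 kcal/mol.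

How often such an estimate holds was counted on some computed cases of the class; for further cases it may hold less often.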